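Start with what the forecaster could see, and what it could not. It had the two structures, the bonds that change, the level, the medium and the question. It had no energy, no length and no bond order from the calculation. You are in the same seat now. Take the drawing first: `FC(F)[C:2]#[N+:9][S-:8].C[C:6](C)=[CH:3]C=O>>C[C:6]1(C)[S:8][N:9]=[C:2](C(F)F)[C@H:3]1C=O`. The step drawn here, read from left to right, is a 1,3-dipolar cycloaddition of a nitrile sulfide to an alkene. Partner A is `FC(F)[C:2]#[N+:9][S-:8]`, which bears C2, S8 and N9, and partner B is `C[C:6](C)=[CH:3]C=O`, which bears C3 and C6.

What can you read off the drawing? In partner A, C2 carries the difluoromethyl group and is triply bonded to N9, and N9 carries S8. N9 bears the positive formal charge and S8 the negative one. In partner B, C6 carries two methyl groups and is double-bonded to C3, and C3 carries the aldehyde group. Two bonds form, C2-C3 and S8-C6. C3-C6 drops to a single bond, and C2-N9 is drawn double in the product. The product holds a five-membered ring.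

What would you make of that with nothing but the drawing? The forecaster reasoned that sulfur was large and that its bond to carbon was long. It expected the two methyl groups on C6 to keep S8-C6 at a long distance at the transition state. It reasoned that C2-C3 would join two small carbons and should stand considerably more advanced. The forecaster thought that the difluoromethyl group on C2 should favour the early growth of that bond. On the barrier, the forecaster judged that a reactive dipole should be slowed by the approach of sulfur to the carbon with the two methyl groups. It expected the alkene to give up some planarity on the way as well. It reasoned that a strongly exothermic ring formation would lie beyond the transition state. The forecaster concluded that an advanced bond beside a long contact should place the transition state at a central position.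

With those expectations on the table, open the calculation. The path runs in one stage, through a saddle point with a single imaginary frequency of 347i cm-1. What does that mode move? C2-C3 makes up 71% of the stretching of the two forming bonds in the imaginary mode, and S8-C6 makes up 29% of the stretching of the two forming bonds in the imaginary mode.

Now the distances, one at a time. The optimised structure has C2-C3 measuring 2.23 Å at the transition state. The forecast of 2.15 Å for C2-C3 was 0.08 Å too short, which counts as a hit. Across the forming ring, the same structure has S8-C6 measuring 2.71 Å. The forecast of 2.70 Å for S8-C6 was 0.01 Å too short, which counts as a hit. For scale, the path ends with C2-C3 measuring 1.52 Å at the product end of the path and S8-C6 measuring 1.89 Å.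

How far have the bonds come? By bond order is meant the Wiberg bond order in the IAO basis, by charge the IAO charge, at B3LYP-D3(BJ)/def2-SVP. The saddle point carries C2-C3 with a bond order of 0.27 at the transition state and S8-C6 with a bond order of 0.28. Of the bonds already present, you find C2-N9 with a bond order of 2.19 and C3-C6 with a bond order of 1.47. C2-C3 has covered 28% of the way to its product bond order, and S8-C6 has covered 30% of the way to its product bond order. At the transition state, S8-C6 and C2-C3 are about equally far along, with a synchronicity of 0.96 at the transition state. By bond order, the forecast that C2-C3 would stand considerably more advanced does not hold. On average the two forming bonds stand at 29% of their change in bond order at the transition state. As to the place of the saddle point along the path, the blind forecast that the transition state would be central does not hold: the transition state is early.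

What of the frontier orbitals? The two partners face each other across a gap of 5.1 eV from the HOMO of partner A to the LUMO of partner B at B3LYP-D3(BJ)/def2-SVP and a gap of 5.3 eV from the HOMO of partner B to the LUMO of partner A at B3LYP-D3(BJ)/def2-SVP.

Now for the energies. What follows is enthalpy at ωB97M-V/def2-TZVP on geometries from B3LYP-D3(BJ)/def2-SVP in the gas phase wherever nothing else is named, with each barrier counted from the complex of the two partners. The whole step comes with a -41.6 kcal/mol reaction energy in enthalpy between the minima at the two ends of the path at ωB97M-V/def2-TZVP//B3LYP-D3(BJ)/def2-SVP in the gas phase. What does a surrounding medium do to the climb? Going from the gas phase to the SMD (solvation model based on density) continuum model of acetonitrile at B3LYP-D3(BJ)/def2-SVP, in electronic energy, raises the barrier, counted from the separated molecules, by 3.4 kcal/mol. Going from the gas phase to the SMD (solvation model based on density) continuum model of toluene at B3LYP-D3(BJ)/def2-SVP, in electronic energy, raises the barrier, counted from the separated molecules, by 2.7 kcal/mol.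

That leaves the barrier itself, level by level. The barrier in enthalpy above the complex of the two partners in the gas phase, always with the saddle point and the minima on both sides as optimised at B3LYP-D3(BJ)/def2-SVP, comes to 12.7 kcal/mol at B3LYP-D3(BJ)/def2-SVP, 13.2 kcal/mol at B3LYP-D3(BJ)/def2-TZVP, 15.1 kcal/mol at M06-2X/def2-TZVP, 15.4 kcal/mol at ωB97X-D/6-311+G(d,p) and 14.1 kcal/mol at ωB97M-V/def2-TZVP. The blind forecast of 18.0 kcal/mol for the barrier in enthalpy above the complex of the two partners at ωB97M-V/def2-TZVP//B3LYP-D3(BJ)/def2-SVP in the gas phase was 3.9 kcal/mol too high.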